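How high is the barrier when this vinyl diazo compound closes its ring, and how far does that barrier differ from one calculation setting to another?

Let us begin with the drawing, and take it slowly: `COc1cccc([C:6]([CH:7]=[CH2:3])=[N+:8]=[N-:5])c1>>COc1cccc([C:6]2=[CH:7][CH2:3][N:5]=[N:8]2)c1`. On the left, C6 carries three things: the aryl ring, whose methoxy group stands meta to the point of attachment, the diazo group, and the vinyl group. The diazo group is bonded to C6 through N8, which bears the formal positive charge, and it ends in N5, which bears the formal negative charge. Next to C6 stands C7, the inner vinyl carbon with its one hydrogen, and C3, a methylene end with two hydrogens, is bonded to C7. Read along the backbone and you meet five atoms in an open chain: C3, C7, C6, N8, N5. Its two ends are C3 and N5.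

Now look to the right of the arrow. The same five atoms stand in a five-membered ring, and no atom has left the molecule, so the step is a ring closure of one molecule into an isomer. C3-N5 is the new bond, and it joins the two ends of the chain. The vinyl double bond has moved along the chain: C3-C7 drops to a single bond, and C7-C6 rises to a double bond, while C6-N8 drops to a single bond. C3 is now a ring methylene bound to N5 and C7, and C6 keeps its aryl ring. N8 and N5 stand side by side in the ring, joined by a double bond, and neither bears a formal charge in the drawing. The methoxy group and the aryl ring take no part in these changes as drawn.

No structure was relaxed in a solvent: each number there rests on single points at the gas-phase geometries and is set against the gas phase; energies are electronic, at B3LYP-D3(BJ)/def2-SVP, the barrier counted from the minimum at the reactant end of the path; 0.5 kcal/mol or less counts as about the same. For this ring closure, the calculation finds a barrier of 23.9 kcal/mol in the gas phase. In acetonitrile the conductor-like model lowers the barrier by 0.5 kcal/mol and SMD lowers it by 1.1 kcal/mol: the first counts as about the same as in the gas phase. In toluene the conductor-like model lowers the barrier by 0.2 kcal/mol and SMD lowers it by 0.7 kcal/mol: the first counts as about the same as in the gas phase. Between the two solvents in the conductor-like model the barrier differs by 0.3 kcal/mol, which counts as about the same. By charge is meant the IAO charge. The labelled atoms are C3 and C7 of the vinyl group, C6 that carries it, and N8 and N5 of the diazo group; at them C3-N5 forms, C3-C7 and C6-N8 drop to single bonds and C7-C6 rises to a double bond. Signs aside, the labelled atoms bear 0.24 e less charge at the transition state than at the reactant end of the path. Of every 100 steps computed alike whose labelled atoms bear over 0.10 e less charge, signs aside, at the transition state, acetonitrile in the conductor-like model lowers the barrier in 30, leaves it about the same in 35 and raises it in 35: this step is one of the 35 with about the same barrier; in SMD acetonitrile lowers this step's barrier.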